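`Br[c:7]1[n:3][n:4][cH:2][n:9][n:11]1.C[C:8]#[CH:1]`

You have a bromine on C7 and a hydrogen on C2 in one molecule, a methyl group on C8 and a hydrogen on C1 in the other: `Br[c:7]1[n:3][n:4][cH:2][n:9][n:11]1.C[C:8]#[CH:1]>>C[C:8]1=[CH:1][C@H:2]2[N:4]=[N:3][C@:7]1(Br)[N:11]=[N:9]2`. As drawn, from left to right, this step is a Diels-Alder reaction of an azine with an alkyne. What is each molecule? `Br[c:7]1[n:3][n:4][cH:2][n:9][n:11]1` is a bromotetrazine, a six-membered ring of four nitrogens and two carbons, in which C7 and C2 stand opposite each other, C7 between N3 and N11, C2 between N4 and N9. `[CH:1]#[C:8]C` is propyne, with C8 and C1 as the two carbons of its triple bond. Which bonds form? Two: C7-C8 and C2-C1, one at each end of the alkyne. And the bonds already there? C7-N3, C7-N11, N4-C2 and N9-C2 each drop to a single bond, N3-N4 and N11-N9 each rise to a double bond, and C8-C1 drops to a double bond. What is new in the product? A bicyclic skeleton: C7, which bears the bromine, and C2, which bears the hydrogen, are now bridgeheads, linked by three bridges of two atoms each. Counted from the separated molecules: electronic energies, gas phase, geometries from B3LYP-D3(BJ)/def2-SVP throughout. +4.7 kcal/mol: by so much this step's barrier moves from B3LYP-D3(BJ)/def2-SVP, 13.3 kcal/mol, to ωB97M-V/def2-TZVP, 18.0 kcal/mol. In its class the 182 steps computed alike have a median move of +4.5 kcal/mol; between +3.6 kcal/mol and +5.9 kcal/mol fall eight of ten moves: this step lies inside that span. Take what B3LYP-D3(BJ)/def2-SVP gives for the barrier of a next step computed alike, add the class's median, and the result estimates the ωB97M-V/def2-TZVP barrier within an allowance of 1.4 kcal/mol: no fewer than eight of ten counted steps lay within the allowance. The bare distance between this step's two barriers is 4.7 kcal/mol; after the median is added the sum, 17.8 kcal/mol, stands 0.2 kcal/mol away, within the allowance. The 182 steps counted include this step.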